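Start with what the drawing gives: `[CH:4]#[N+:1][S-:2].C[C:6](C)=[CH:9]CC#N>>C[C:6]1(C)[CH:4]=[N:1][S:2][C@@H:9]1CC#N`. The carbon end C4 of `[CH:4]#[N+:1][S-:2]` forms a new bond to C6, and the sulfur end S2 forms a new bond to C9. C6-C9 is drawn double in the alkene and drops to a single bond in the ring, and C4-N1 drops from a triple to a double bond. The product `C[C:6]1(C)[CH:4]=[N:1][S:2][C@@H:9]1CC#N` holds a five-membered ring. C6 carries two methyl groups in both members, and C9 carries one hydrogen and the group that varies. That group sits directly on an atom that gains a bond. In `C[C:6](C)=[CH:9]CC#N` a methylene links C9 to the cyano group, which stands one atom off C9. In `C[C:6](C)=[CH:9]OC(C)C` an oxygen is bonded straight to C9, with the isopropyl group beyond it.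

The forecaster reasoned that the oxygen lone pair would push density onto C6 and would raise the filled orbital of the alkene. The forecaster expected this polarization to bring the barrier down. The forecaster judged that the other alkene would behave as a simple trialkyl alkene with a weak inductive pull from the remote cyano group. The forecaster expected the isopropoxy member to have the lower barrier, and it guessed a size for the gap.

Barriers are counted from the separated molecules; unless something else is named they are given in electronic energy, in the gas phase, at ωB97M-V/def2-TZVP//B3LYP-D3(BJ)/def2-SVP. On the order of the two members: the blind forecast that the isopropoxy member would have the lower barrier holds: the barrier in electronic energy above the separated molecules at ωB97M-V/def2-TZVP//B3LYP-D3(BJ)/def2-SVP in the gas phase for the isopropoxy member, 7.5 kcal/mol, is lower than that for the cyanomethyl member, 10.6 kcal/mol. The blind forecast of 3.0 kcal/mol for the gap by which the isopropoxy member would lie below the other, both barriers taken in electronic energy above the separated molecules at ωB97M-V/def2-TZVP//B3LYP-D3(BJ)/def2-SVP in the gas phase, came out 0.1 kcal/mol too small, which counts as a hit. Across the one change on C9, the barrier in electronic energy above the separated molecules at ωB97M-V/def2-TZVP//B3LYP-D3(BJ)/def2-SVP in the gas phase of the isopropoxy member lies 3.1 kcal/mol below that of the cyanomethyl member.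

Now the transition states. Bond orders are Wiberg bond orders in the IAO basis, at B3LYP-D3(BJ)/def2-SVP. The transition state is early in both members. The varied group stands on C9. The next bond to ask about is S2-C9. For this bond, the share of its change in bond order that S2-C9 has made at the transition state of the isopropoxy member, 17%, is smaller than that at the transition state of the cyanomethyl member, 24%. Turning to C4-C6, the two members are about the same in the mean share of their change in bond order that the two forming bonds have made and the share of its change in bond order that C4-C6 has made, all at the transition state. The next question is how evenly the two forming bonds change: the synchronicity at the transition state of the isopropoxy member, 0.70, is smaller than that at the transition state of the cyanomethyl member, 0.91. At the product end of the step, the reaction energy in electronic energy between the separate, relaxed molecules of the two sides at ωB97M-V/def2-TZVP//B3LYP-D3(BJ)/def2-SVP in the gas phase for the cyanomethyl member, -52.1 kcal/mol, and that for the isopropoxy member, -51.8 kcal/mol, are about the same. Back at the barriers, the barrier in electronic energy above the separated molecules at B3LYP-D3(BJ)/def2-SVP in the gas phase for the cyanomethyl member, 5.8 kcal/mol, is higher than that for the isopropoxy member, 1.8 kcal/mol.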